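A: On seeing `C[C:7](C)=[C:8](C)[CH2:5][C:6](=O)O` and `CC1(C)C[C@@]1(C)C(=O)O`, the forecaster thought that no easy route would be open to a neutral closed-shell molecule for this rearrangement.

B: Let us fix what the drawings say. What has to move?

A: The carboxyl carbon C6 is attached to the methylene carbon C5 in the reactant and to C8 in the product. C5-C6 breaks and C6-C8 forms. C5-C7 forms as well, and that closes a three-membered ring of C5, C7 and C8 in the product. C7 carries two methyl groups, C8 carries one.

B: And how did the forecaster get from there to a barrier?

A: The forecaster argued that the carboxyl group would be a poor migrating group, since its carbon was thought to offer no lone pair and, mistakenly, no empty orbital for bridging two centres, when in fact the empty C=O π* orbital is available. It reasoned that the methyl groups could steady positive character on the alkene carbons, and that the carbonyl could take up some negative character on C6. The forecaster judged that this polarisation would ease the cost only slightly. A very costly step was therefore expected.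

B: What about the geometry at the saddle point?

A: The forecaster pictured a breaking bond that would be considerably stretched. The forming ring bond was expected to be still long, so that the two partial bonds should come out alike in length. The forecaster concluded that bond breaking and bond making would be balanced, and that the saddle point should therefore lie in the middle of the path.

B: Then to the calculation, geometry before energy. Where do the reacting atoms stand?

A: They form a ring of four atoms, C5, C6, C8 and C7. The optimised saddle point has C5-C7 measuring 2.12 Å at the transition state. The forecast of 2.05 Å for C5-C7 is 0.07 Å shorter than the calculated value and counts as a hit.

B: And the bond that has to go?

A: It starts as C5-C6 measuring 1.51 Å at the reactant end of the path, and the saddle point shows C5-C6 measuring 1.55 Å at the transition state. On that distance, the forecast of 2.20 Å for C5-C6 is 0.65 Å longer than the calculated value.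

B: That leaves the bond from the carboxyl carbon to C8.

A: A comparison is at hand: C5-C6 at the transition state, 1.55 Å, is shorter than C6-C8, 1.63 Å.

B: How far have the three bonds come by bond order?

A: A convention is needed here: bond orders are Wiberg bond orders in the IAO basis and charges are IAO charges, at B3LYP-D3(BJ)/def2-SVP. On that scale C6-C8 stands at 73% of its change in bond order at the transition state, while C5-C7 stands at 38% of its change in bond order. For the third bond, C5-C6 stands at 15% of its change in bond order. Bond making thus runs ahead of bond breaking, whereas the forecaster had expected the two to be balanced.

B: And the former double bond?

A: The computed structure gives a bond order of 1.31 for C8-C7.

B: What is the mean?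

A: The three forming and breaking bonds have made 42% of their change in bond order on average. As to where the saddle point lies, the blind forecast that the transition state would be central holds: the transition state is central.

B: Does anything happen to the charges?

A: At C7 the calculation finds 0.02 e on C7 at the reactant end of the path and 0.19 e on C7 at the transition state.

B: Now the energies. Which convention applies?

A: In what comes next, energies are given in electronic energy at ωB97M-V/def2-TZVP//B3LYP-D3(BJ)/def2-SVP in the gas phase, unless something else is named, and a barrier is counted from the minimum at the reactant end of the path. Between the two minima there is a reaction energy in electronic energy between the minima at the two ends of the path at ωB97M-V/def2-TZVP//B3LYP-D3(BJ)/def2-SVP in the gas phase that comes to 2.6 kcal/mol.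

B: How high is the climb?

A: The saddle point stands at a barrier of 83.8 kcal/mol in electronic energy above the minimum at the reactant end of the path at ωB97M-V/def2-TZVP//B3LYP-D3(BJ)/def2-SVP in the gas phase. The blind forecast of 72.0 kcal/mol for the barrier in electronic energy above the minimum at the reactant end of the path at ωB97M-V/def2-TZVP//B3LYP-D3(BJ)/def2-SVP in the gas phase lies 11.8 kcal/mol under the calculated value.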